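`Clc1ccccc1/[N:1]=[CH:9]/[C:4]1=[C:7]([CH3:8])CCC1>>Clc1ccccc1[NH:1]/[CH:9]=[C:4]1/CCC[C:7]1=[CH2:8]`

`C1CC(/[N:1]=[CH:9]/[C:4]2=[C:7]([CH3:8])CCC2)C1>>C1CC([NH:1]/[CH:9]=[C:4]2/CCC[C:7]2=[CH2:8])C1`

As drawn, from left to right, either reaction is a [1,5] sigmatropic shift of hydrogen from a methyl group, cis to the imine carbon and facing the lone pair of nitrogen, to the nitrogen of a 1-azadiene, giving a dienamine.

What stays the same in the 2-chlorophenyl member and the cyclobutyl member is the whole reacting frame. Each starting molecule is built on a cyclopentene, a carbon ring of five members with one double bond. One carbon of that double bond carries a methyl group and the other carries an imine. By labels, C7 bears the methyl carbon C8, C4 bears the imine carbon C9, and C9 is double-bonded to N1. That gives an unbroken chain of N1, C9, C4, C7 and C8, with H8 sitting on C8.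

In both reactions H8-C8 breaks and H8-N1 forms. In the same step, C9-N1 drops to a single bond, C4-C9 rises to a double bond, C7-C4 drops to a single bond, and C8-C7 rises to a double bond.

The one change between the members is the group on N1, the atom that gains the new bond to hydrogen. In the 2-chlorophenyl member, N1 is joined to a benzene ring with a chlorine on the carbon next to the point of attachment. In the cyclobutyl member, N1 is joined to one carbon of a saturated four-membered ring. Neither group has a bond that forms or breaks. Each product is a dienamine with an N-H bond at N1 and an exocyclic methylene at C7.

Both media use one set of geometries, optimised in the gas phase; the barriers are given in electronic energy, all of them at B3LYP-D3(BJ)/def2-SVP; the zero of both barriers is the reactant at its lowest located minimum; no lower barrier is named where the two lie within 1.0 kcal/mol.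

In the gas phase the barrier is 27.3 kcal/mol for the 2-chlorophenyl member and 29.4 kcal/mol for the cyclobutyl member; between the two lies a gap of 2.1 kcal/mol, the 2-chlorophenyl member being the lower.

For the 2-chlorophenyl member the barrier in a conductor-like polarizable continuum model of toluene is 27.8 kcal/mol, for the cyclobutyl member it is 30.0 kcal/mol, a gap of 2.2 kcal/mol with the 2-chlorophenyl member as the lower.

The barriers move by +0.5 kcal/mol for the 2-chlorophenyl member and by +0.6 kcal/mol for the cyclobutyl member between the gas phase and the conductor-like model of toluene; taken as the cyclobutyl member's barrier less the 2-chlorophenyl member's, the gap is +2.1 kcal/mol in the gas phase and +2.2 kcal/mol in the conductor-like model of toluene, a move of 0.1 kcal/mol.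

Among 163 counted pairs that 135 reactions of the class form, by size, the median move is 0.2 kcal/mol for a barrier and 0.2 kcal/mol for a gap, and eight gaps of ten move by 0.6 kcal/mol or less; of the 91 pairs whose gap is called in the gas phase, the order in the conductor-like model of toluene is the same in 86, the reverse in none and too close to call in 5; this pair is among those counted.

For a further pair of this class, the gap in the gas phase carries over to the conductor-like model of toluene as it is, within 0.6 kcal/mol in eight cases of ten; a barrier by itself moves by 0.2 kcal/mol in the median, no further than a gap (0.2 kcal/mol); what is counted is what the change of medium does to a pair's gap, not the error of the continuum model.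

This pair's gap moves by 0.1 kcal/mol, within the allowance of 0.6 kcal/mol; the pair's order holds: the 2-chlorophenyl member has the lower barrier in the gas phase and in the conductor-like model of toluene.

How often such an estimate holds was counted on some computed cases of the class; for further cases it may hold less often.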